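Start with what is drawn. The reactant `NO[C:2](=O)[C:4](=[O:8])[NH:9]N` has two carbonyl carbons, C2 and C4, joined directly to each other. C2 carries its own carbonyl oxygen and a single-bonded oxygen that bears an amino group. C4 carries the carbonyl oxygen O8 and the nitrogen N9, which has one hydrogen and a terminal amino group. The products are `[C-:4]#[O+:8]` and `N[NH:9][C:2](=O)ON`. To get there, N9-C2 forms, C4-C2 breaks and N9-C4 breaks. C4 departs with O8 as carbon monoxide. The three reacting atoms N9, C2 and C4 make up a ring of three atoms at the transition state.

What would one say from the drawing alone? The forecaster reasoned that N9 still has a usable lone pair and that the terminal amino group feeds it. It thought that C2 would be a reasonable place for that lone pair to attack. The forecaster expected N9 to lean toward C2 and build the new bond while its bond to C4 weakened. Only with the bridge in place would the bond between the two carbonyl carbons stretch decisively and release carbon monoxide. The forecaster pictured an attack stage and then a fragmentation stage, with a single transition state and no minimum between them. It expected a costly climb, since the bridged arrangement should be an awkward one and a strong carbon-carbon bond would have to go. The forecaster judged that the transition state should be central, because the new bond would be partly made there and the carbon-carbon bond would be only moderately stretched.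

Now to the computed path, with two conventions set down beforehand. On the energies: energies are given in electronic energy at B3LYP-D3(BJ)/def2-SVP in the gas phase, unless something else is named, and a barrier is counted from the minimum at the reactant end of the path. On the bonding: bond orders are Wiberg bond orders in the IAO basis.

The place to look near the start is the gap between N9 and C2, set beside the two bonds that C4 must give up: at 25% of the stretch of the path in which the bonds change the electronic energy at B3LYP-D3(BJ)/def2-SVP in the gas phase is 26.9 kcal/mol above the minimum at the reactant end of the path, with N9-C2 at 2.23 Å (bond order 0.09), C4-C2 at 1.53 Å (0.87), N9-C4 at 1.42 Å (0.97).

Where is the top of the hill? The transition state lies at 63% of the stretch of the path in which the bonds change. The climb to it comes out as a 62.5 kcal/mol barrier in electronic energy above the minimum at the reactant end of the path at B3LYP-D3(BJ)/def2-SVP in the gas phase. A single-point energy on the same geometries yields a 61.3 kcal/mol barrier in electronic energy above the minimum at the reactant end of the path at ωB97M-V/def2-TZVP//B3LYP-D3(BJ)/def2-SVP in the gas phase. Against the first of those barriers, the blind forecast of 48.0 kcal/mol for the barrier in electronic energy above the minimum at the reactant end of the path at B3LYP-D3(BJ)/def2-SVP in the gas phase came out 14.5 kcal/mol too low.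

On the position of the saddle point, the blind forecast that the transition state would be central holds: judged by how far the bond changes have come, the transition state is central.

Beyond the top, the thing to watch is how C4 is still tied to its two neighbours while N9 settles on C2: at 74% of the stretch of the path in which the bonds change the electronic energy at B3LYP-D3(BJ)/def2-SVP in the gas phase is 55.6 kcal/mol above the minimum at the reactant end of the path, with N9-C2 at 1.51 Å (bond order 0.82), C4-C2 at 1.70 Å (0.56), N9-C4 at 2.07 Å (0.28).

Do the bonds change as a group or one by one? For the two bonds at C4, along the path N9-C4 changes before C4-C2. The blind forecast that N9-C2 would change before C4-C2 along the path holds: along the path N9-C2 changes before C4-C2.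

That leaves the overall shape of the path. The forecast that the path would run in two stages does not hold: the path runs in one stage.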